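The forecaster could see the drawn structures and which bonds change, and it could see no number of the calculation. The step as drawn: `c12[nH]ncc1ccc(-c1cc3c([n:9]c1)nc(-c1cc(ccc1)Cl)cn3)c2.CNC(=O)[CH2:8][Cl:6]>>c1cc(Cl)cc(c1)-c1cnc2cc(-c3ccc4c(c3)[nH]nc4)c[n+:9](c2n1)[CH2:8]C(NC)=O.[Cl-:6]`

What happens here is a substitution of halide by a pyridine-type ring nitrogen. The ring nitrogen N9 of the substrate is the atom that bonds to C8, the methylene carbon of the chloroacetamide. N9-C8 forms and C8-Cl6 breaks. Two neutral molecules stand on the left, and a cation and a chloride anion stand on the right.

How high should the barrier be? The forecaster thought that separating charge between two neutral partners should be costly. It reasoned that N9 should be a weak nucleophile because the fused electron-poor pyrazine would draw density from its lone pair. It judged that the neighbouring pyrazine nitrogen should lower the basicity further. The indazolyl group was thought to give slight relief. On the other side, the forecaster argued that the carbonyl beside C8 should activate the substitution because its acceptor orbital would mix with the breaking bond. It reasoned that the amide hydrogen could lean towards the departing chloride and stabilise its developing charge. The forecaster weighed these effects and guessed a single value for the barrier.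

How long should the two changing bonds be at the transition state? The forecaster expected C8-Cl6 to be stretched well beyond its normal length. It expected N9-C8 to be clearly longer there than in the product. It guessed one value for each bond.

Now the height itself. The source of both energies and geometries is OrbMol v2 (a neural network potential). From here on, gas-phase electronic energy is meant, measured from the two partners' complex, where nothing else is named. The calculated step comes with a barrier of 36.5 kcal/mol. The blind forecast of 28.0 kcal/mol for the barrier ended up 8.5 kcal/mol too low. The path started from one starting conformer.

What does the transition state look like? On the bonds, GFN2-xTB provided charges and Wiberg bond orders. The optimised saddle point shows an angle N9-C8-Cl6 of 175° at the transition state.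

Now N9-C8, the bond that forms. For comparison, the computation shows N9-C8 of length 1.48 Å at the product end of the path. Set beside that are a bond order of 0.42 for N9-C8 at the saddle point and N9-C8 measuring 1.92 Å at the saddle point. The forecast of 1.97 Å for N9-C8 came out 0.05 Å too long.

Then C8-Cl6, the bond that breaks. The optimised structures give C8-Cl6 measuring 1.79 Å at the path's reactant end. Against that stand a bond order of 0.43 for C8-Cl6 in the transition state and C8-Cl6 measuring 2.38 Å at the saddle point. The forecast of 2.35 Å for C8-Cl6 was 0.03 Å too short. The potential imitates ωB97M-V in def2-TZVPD.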